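On one side of the reaction stands `C[N-:6][N+:8]#[C:9]c1cc(F)cc(F)c1`. N6 carries a methyl group and a formal negative charge, N8 carries a formal positive charge, and C9, triply bonded to N8, carries a 3,5-difluorophenyl ring. On the other side stands `C1C[C:1](=[O:2])C1`, a ketone in a four-membered ring, with C1 double-bonded to O2. The second member, `C[N-:6][N+:8]#[C:9]c1c(F)c(F)c(F)c(F)c1F`, differs in one group alone: the ring on C9 is pentafluorophenyl, and everything else stays as drawn.

The two molecules join as `C[N-:6][N+:8]#[C:9]c1cc(F)cc(F)c1.C1C[C:1](=[O:2])C1>>C[N:6]1[N:8]=[C:9](c2cc(F)cc(F)c2)[O:2][C:1]12CCC2`, and in the second member as `C[N-:6][N+:8]#[C:9]c1c(F)c(F)c(F)c(F)c1F.C1C[C:1](=[O:2])C1>>C[N:6]1[N:8]=[C:9](c2c(F)c(F)c(F)c(F)c2F)[O:2][C:1]12CCC2`. C9-O2 forms, N6-C1 forms, and a five-membered ring closes through N6, N8, C9, O2 and C1, with C1 also remaining in the four-membered ring. The varied group sits directly on C9, an atom that takes on a new bond. Neither N6 nor C1, the atoms of the other new bond, carries it.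

What does this one change do to the barrier? For the energies, the setting, unless another is named: electronic energy, ωB97M-V/def2-TZVP//B3LYP-D3(BJ)/def2-SVP, the gas phase, with a barrier measured from the separated molecules. In the calculation, going from the 3,5-difluorophenyl member to the pentafluorophenyl member raises the barrier in electronic energy above the separated molecules at ωB97M-V/def2-TZVP//B3LYP-D3(BJ)/def2-SVP in the gas phase by 3.6 kcal/mol, from 4.3 kcal/mol to 7.9 kcal/mol.

What do the two transition states look like? The group stands on C9. The next bond to ask about is C9-O2. How long is it in each member? The optimised structures have a C9-O2 distance of 2.09 Å at the transition state of the 3,5-difluorophenyl member and a C9-O2 distance of 2.06 Å at the transition state of the pentafluorophenyl member.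

Then comes N6-C1, the other new bond, and with it the charges on the four atoms that take on new bonds: how do they compare between the members? For these, the charges are IAO charges and the bond orders are of Wiberg's kind, in the IAO basis, at B3LYP-D3(BJ)/def2-SVP. The two members are about the same in the N6-C1 distance, the charge on C9, the charge on N6, the charge on O2 and the charge on C1, all at the transition state.

How far along the path do the two saddle points stand? Computed for the pair, the transition state is early in both members.

Where does the step end in each member? Both close the five-membered ring as drawn. Between the two sides, the reaction energy in electronic energy between the separate, relaxed molecules of the two sides at ωB97M-V/def2-TZVP//B3LYP-D3(BJ)/def2-SVP in the gas phase for the 3,5-difluorophenyl member, -58.9 kcal/mol, is lower than that for the pentafluorophenyl member, -53.6 kcal/mol.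

One last question: what does the pair of barriers look like at the level on which the geometries were optimised? In that calculation, the barrier in electronic energy above the separated molecules at B3LYP-D3(BJ)/def2-SVP in the gas phase for the pentafluorophenyl member, 4.9 kcal/mol, is higher than that for the 3,5-difluorophenyl member, 0.7 kcal/mol.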